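Reading the drawing of `CC[C:5]([CH2:6]C)([O-:1])[C:2](c1cccnc1)=[O:7]>>CC[C:5](=[O:1])[C@@:2](c1cccnc1)([CH2:6]C)[O-:7]`, C6-C2 forms and C5-C6 breaks. The step drawn here, read from left to right, is an alpha-ketol rearrangement of an alkoxide, a carbon group passing from the carbinol carbon to the carbonyl carbon.

What sits on these atoms? C6 is the methylene end of an ethyl group, and its methyl stays attached to it throughout. On the left, C5 bears O1 with the formal negative charge, a second ethyl group, and C2. C2 bears the carbonyl oxygen O7 and a pyridine ring, joined through a carbon meta to the ring nitrogen. C5 and C2 stay bonded to each other. As drawn, O1-C5 rises to a double bond and C2-O7 drops to a single bond, while the formal negative charge passes from O1 to O7. Each side therefore holds a ketone and an alkoxide, with the two functions exchanged between C5 and C2.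

The drawing leaves several things open. Does the path stop anywhere between its two ends? How stretched are the carbon-carbon bonds at the saddle point? How far has each one travelled? What happens to the charge on the moving carbon? And what does the passage cost?

Take the first of these. The path runs in one stage, with a single imaginary frequency of 259i cm-1.

For the lengths, the two ends of the path provide the reference points: C5-C6 at 1.55 Å at the reactant end of the path and C6-C2 at 1.56 Å at the product end of the path. The saddle point has lengths of 2.23 Å for C6-C2 and 2.17 Å for C5-C6 at the transition state.

A length is one measure of a bond, and bond order is another. By bond order is meant the Wiberg bond order in the IAO basis, by charge the IAO charge, at B3LYP-D3(BJ)/ma-def2-SVP (with p functions on hydrogen). How far has each bond come? The optimised structure has a bond order of 0.31 for C6-C2 at the transition state and a bond order of 0.34 for C5-C6. In terms of progress, C6-C2 has made 33% of its change in bond order, and C5-C6 has made 65% of its change in bond order. C5-C6 is further along than C6-C2 at the transition state.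

What of the carbon-oxygen bonds? Here the calculation finds a bond order of 1.45 for O1-C5 at the transition state and a bond order of 1.46 for C2-O7.

Where, then, does the saddle point lie between reactant and product? On average the two forming and breaking bonds stand at 49% of their change in bond order, and this is a central transition state.

Does the moving carbon travel with electrons on it? C6 has -0.26 e on C6 at the reactant end of the path and -0.33 e on C6 at the transition state. The carbon it leaves, C5, has 0.22 e on C5 at the reactant end of the path and 0.30 e on C5 at the transition state. The carbon it approaches, C2, has 0.35 e on C2 at the reactant end of the path and 0.27 e on C2 at the transition state.

That leaves the cost. What follows is electronic energy at M06-2X/def2-TZVP on geometries from B3LYP-D3(BJ)/ma-def2-SVP (with p functions on hydrogen) in a conductor-like polarizable continuum model of water, with each barrier counted from the minimum at the reactant end of the path, wherever nothing else is named; the geometries were optimised in that medium too. How high is the saddle point? The calculation gives a 21.3 kcal/mol barrier above the minimum at the reactant end of the path, in electronic energy at M06-2X/def2-TZVP//B3LYP-D3(BJ)/ma-def2-SVP (with p functions on hydrogen) in a conductor-like polarizable continuum model of water.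

And where does the step end? It ends with a -3.8 kcal/mol reaction energy between the minima at the two ends of the path, in electronic energy at M06-2X/def2-TZVP//B3LYP-D3(BJ)/ma-def2-SVP (with p functions on hydrogen) in a conductor-like polarizable continuum model of water.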